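`[BH3-:9][NH3+:4].C/[N:2]=[CH:5]/CCC#N>>[BH2:9][NH2:4].C[NH:2][CH2:5]CCC#N`

`[BH3-:9][NH3+:4].C/[N:2]=[CH:5]/CC(F)F>>[BH2:9][NH2:4].C[NH:2][CH2:5]CC(F)F`

Taken from left to right as drawn, the one reaction is a transfer of two hydrogens from an amine borane to an imine and so is the other.

The same amine borane stands on the left-hand side of both reactions, B9 joined to N4, with the formal negative charge on B9 and the formal positive charge on N4. Beside it stands an imine with a methyl group on N2 and a double bond between N2 and C5. On the right-hand side stand two neutral molecules: one of B9 and N4 with two hydrogens on each, and an amine. The right-hand side has two bonds that the left-hand side lacks, H4-N2 and H9-C5. Two are gone, H4-N4 and B9-H9, and C5-N2 drops to a single bond. The one group that is changed is the cyanomethyl group of the cyanomethyl member, which is the difluoromethyl group in the difluoromethyl member. On both sides of each reaction it is bonded to a methylene carbon, and that methylene carbon is bonded to C5: the group stands further off, on no atom whose bonds change and next to none.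

The four numbers rest on the structures optimised at B3LYP-D3(BJ)/def2-SVP; gas phase and electronic energy are common to the four reaction energies; reaction energies are ranked with their signs, the more negative being the lower, and not ranked at 1.0 kcal/mol or less apart; a reaction energy is, for both members, the difference between the separate, relaxed molecules of the two sides, left-hand side subtracted from right-hand side.

Taken at B3LYP/def2-SVP, the reaction energy is -27.4 kcal/mol in the cyanomethyl member's case and -28.5 kcal/mol in the difluoromethyl member's; the difference comes to 1.1 kcal/mol, and the lower value belongs to the difluoromethyl member.

The reaction energies at B3LYP-D3(BJ)/def2-SVP are -27.7 kcal/mol (the cyanomethyl member) and -28.8 kcal/mol (the difluoromethyl member): a difference of 1.1 kcal/mol, and the difluoromethyl member lies lower.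

The difference, the difluoromethyl member's reaction energy less the cyanomethyl member's, is itself a reaction energy: that of a formal exchange, the difluoromethyl member's reaction run forwards and the cyanomethyl member's run backwards.

As the level changes, the cyanomethyl member's reaction energy shifts by -0.3 kcal/mol, the difluoromethyl member's by -0.3 kcal/mol: the difference stays at -1.1 kcal/mol, the same to the tenth.

Within the class (151 counted pairs from 125 reactions), this change of level shifts a reaction energy by 0.3 kcal/mol and the difference within a pair by 0.2 kcal/mol, median sizes; in eight pairs out of ten the difference changes by at most 0.7 kcal/mol; ranking is possible at B3LYP/def2-SVP for 97 pairs: at B3LYP-D3(BJ)/def2-SVP the ranking comes out the same in 89, opposite in none, too close to call in 8; that count includes this pair.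

On a further pair from this class, take the difference as it stands at B3LYP/def2-SVP and use that value at B3LYP-D3(BJ)/def2-SVP: eight pairs out of ten stay within 0.7 kcal/mol; of the 97 ranked pairs the ranking survives in 89; the 0.2 kcal/mol of a difference compares with 0.3 kcal/mol for a reaction energy on its own: larger, though not double; what is measured is the change of level, not the error of either level.

The rule holds exactly here: the difference is the same to the tenth at both settings; the difluoromethyl member stays the lower member, at B3LYP/def2-SVP and at B3LYP-D3(BJ)/def2-SVP.

How often such an estimate holds was counted on some computed cases of the class; for further cases it may hold less often.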